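Read the groups off the left-hand side of `C[N:4]1[C:5](=O)[CH:6](C)[C:7]1=O>>C[CH:6]=[C:5]=O.C[N:4]=[C:7]=O`: N4 bears a methyl group, C6 bears a methyl group and one hydrogen, and C5 and C7 each bear a carbonyl oxygen. The steps of one class all share one pattern of changing bonds between the same elements; in this step a carbon-carbon bond breaks, a carbon-nitrogen bond breaks, a carbon-carbon single bond becomes a double bond and a carbon-nitrogen single bond becomes a double bond; the members are steps that start from one molecule, taken from two public data sets and computed anew. Membership goes by the changing bonds and by which of them share an atom, not by what else the molecule bears; the largest member has 9 non-hydrogen atoms.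

What is the reactant? It is `C[CH:6]1[C:5](=O)[N:4](C)[C:7]1=O`, 1,3-dimethylazetidine-2,4-dione, a four-membered ring of one nitrogen and three carbons. You can trace the ring from N4 to the carbonyl carbon C5, on to C6, then to the carbonyl carbon C7 and back to N4. Both carbonyl carbons are bonded to N4, and both are bonded to C6 as well.

Which bonds break? Two ring bonds do, C6-C7 and N4-C5, and you will see that these two share no atom. What of the other two ring bonds? C6-C5 rises to a double bond, and N4-C7 rises to a double bond. At the saddle point, N4, C5, C6 and C7 form a ring of four atoms.

What do you get at the end? You get two separate molecules. One is methylketene, `C[CH:6]=[C:5]=O`, in which C5 bears a double bond to C6 and another to its oxygen. The other is methyl isocyanate, `C[N:4]=[C:7]=O`, in which C7 bears a double bond to N4 and another to its oxygen.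

Both barriers count from the minimum at the reactant end of the path, at B3LYP-D3(BJ)/def2-SVP, with geometries and harmonic frequencies of that level, as an ideal gas at 298.15 K and 1 atm; in this class one molecule passes through the saddle point. To reach a free energy of activation the electronic barrier is corrected for zero-point energy, for thermal enthalpy and, through minus the temperature times its change, for entropy. This step's barrier is 52.4 kcal/mol in electronic energy and 49.5 kcal/mol in free energy: a correction of -2.9 kcal/mol. By itself the entropy term is -0.5 kcal/mol: on one molecule's way to the saddle point, translation and nearly all rotation stay as they were. The class is counted over 77 steps: their median correction is -3.5 kcal/mol, and four in five of them fall between -4.7 kcal/mol and -2.2 kcal/mol; the step told here lies inside that range. A margin of 1.3 kcal/mol around the electronic barrier less 3.5 kcal/mol took in at least four in five of these steps: keep it for a further step. For this step the median correction gives 48.9 kcal/mol, the computed barrier 49.5 kcal/mol: a gap of 0.6 kcal/mol, inside the margin.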